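The forecaster thought first about the acetyl group on one molecule and the methoxy group on the other. Let us draw the step across the board, so that we all look at the same atoms: `C/[N+:9]([CH2-:8])=[CH:1]/[C:4](C)=O.CO/[CH:2]=[CH:3]/C>>CO[C@@H:2]1[CH2:8][N:9](C)[C@@H:1]([C:4](C)=O)[C@H:3]1C`. As drawn, from left to right, this step is a 1,3-dipolar cycloaddition of an azomethine ylide to an alkene. Partner A is `[CH2-:8]/[N+:9](C)=[CH:1]\[C:4](C)=O`, which bears C1, C4, C8 and N9, and partner B is `C/[CH:3]=[CH:2]/OC`, which bears C2 and C3.

We read the drawing slowly, from left to right, before anyone says a word about energies. Two bonds form, C1-C3 and C8-C2. The double bonds C3-C2 and C1-N9 drop to single bonds. C8 is a bare methylene end, and C1 bears the acetyl group. C2 bears the methoxy group, and C3 bears a methyl group. The product is a five-membered ring with one nitrogen in it, and that nitrogen carries a methyl group.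

Now let us follow somebody who has only this drawing in hand. The forecaster reasoned that the acetyl group would pull electron density toward itself. C1 would then carry the negative character of the ylide, and C8 would turn electrophilic. On the other molecule the methoxy oxygen should push density onto C3. C2 should then be the carbon best able to carry positive charge. The forecaster judged the pairing of C1 with C3 and of C8 with C2 to be electronically mismatched. The forecaster reasoned that this mismatch would make itself felt in the barrier. Neither bond should gain a strong polar head start, and the transition state should then be fairly synchronous. The forecaster expected C8-C2 to be somewhat shorter than C1-C3 because of the acetyl group on C1 and the methyl group on C3. The forecaster concluded that the transition state would be central.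

We leave the forecast there and pick up the calculation, one item at a time. We begin with the two new bonds, at the exo transition state that the calculation locates, in which the acetyl carbonyl group is s-cis to the C1-N9 double bond. Endo and exo go by the alkene's methyl group here, and not by its ether group. The optimised structure has a C1-C3 distance of 2.63 Å at the transition state. The forecast of 2.35 Å for C1-C3 was 0.28 Å too short. Beside it the structure has a C8-C2 distance of 2.11 Å. The forecast of 2.20 Å for C8-C2 was 0.09 Å too long, which counts as a hit. For a yardstick we take the finished ring, which has a C1-C3 distance of 1.54 Å at the product end of the path and a C8-C2 distance of 1.56 Å.

One convention goes on the board now: charges are IAO charges and bond orders are Wiberg bond orders in the IAO basis, at B3LYP-D3(BJ)/def2-SVP. How far have the new bonds come at the saddle point? We find a bond order of 0.22 for C1-C3 at the transition state and a bond order of 0.43 for C8-C2. Beside these stand a bond order of 1.46 for C3-C2, a bond order of 1.19 for C1-C4 and a bond order of 1.29 for C8-N9. Let us ask the same question once more, as a share of the whole change. C1-C3 has made 23% of its change in bond order, and C8-C2 has made 44% of its change in bond order. The transition state is thus less synchronous than the forecaster expected. On average the two forming bonds stand at 34% of their change in bond order. The blind forecast that the transition state would be central does not hold: the transition state is early. At the transition state, C1-C3 is less advanced than C8-C2. Along the path C8-C2 changes before C1-C3, and the path has a single stage.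

Now we come to the energies, and a second convention goes up beside the first. Unless something else is named, an energy here is an electronic energy at ωB97M-V/def2-TZVP on geometries from B3LYP-D3(BJ)/def2-SVP in the gas phase and a barrier is counted from the separated molecules. Across the whole step the calculation has a -52.6 kcal/mol reaction energy between the separate, relaxed molecules of the two sides, in electronic energy at ωB97M-V/def2-TZVP//B3LYP-D3(BJ)/def2-SVP in the gas phase. Then we turn to the saddle point itself and take it apart into its two partners. It takes 12.8 kcal/mol of electronic energy to distort partner A into its transition-state shape at B3LYP-D3(BJ)/def2-SVP in the gas phase. It also takes 14.7 kcal/mol of electronic energy to distort partner B into its transition-state shape at B3LYP-D3(BJ)/def2-SVP in the gas phase. Against both stands an electronic interaction energy of -22.5 kcal/mol between the two distorted partners at the transition state at B3LYP-D3(BJ)/def2-SVP in the gas phase. The 12.8 kcal/mol of electronic energy to distort partner A, the 14.7 kcal/mol of electronic energy to distort partner B and the electronic interaction energy of -22.5 kcal/mol between them add up to the barrier of 5.0 kcal/mol in electronic energy above the separated molecules at B3LYP-D3(BJ)/def2-SVP in the gas phase. One climb remains on our list. It comes out as a barrier of 10.2 kcal/mol above the separated molecules, in electronic energy at ωB97M-V/def2-TZVP//B3LYP-D3(BJ)/def2-SVP in the gas phase. The blind forecast of 14.0 kcal/mol for the barrier in electronic energy above the separated molecules at ωB97M-V/def2-TZVP//B3LYP-D3(BJ)/def2-SVP in the gas phase was 3.8 kcal/mol too high.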